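`C[C-:7]=[N+:5]=[N:9][C:1](O)=[C:3](C)C`

One bond has to be made: C3-C7 forms, and no bond is broken outright. The reactant `C[C-:7]=[N+:5]=[N:9][C:1](O)=[C:3](C)C` is an open chain in which the carbon C7, drawn with a negative formal charge, is doubly bonded to N5, drawn with a positive formal charge. N5 is doubly bonded to N9, and N9 is singly bonded to C1, the carbon that bears the hydroxyl group. C1 in turn is doubly bonded to C3, which carries two methyl groups. In the product `C[C:7]1=[N:5][N:9]=[C:1](O)[C:3]1(C)C` the two chain ends are joined, so a ring of five atoms closes and both formal charges are gone. As drawn, C3-C1 drops to a single bond, C1-N9 rises to a double bond and N9-N5 drops to a single bond. At the saddle point the reacting atoms C7, N5, N9, C1 and C3 form a ring of five atoms.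

The saddle point and the minima on both sides were optimised at B3LYP-D3(BJ)/def2-SVP in the gas phase; every other level enters as a single point on those structures. Two questions are open. How high is the barrier to this ring closure, and by how much does the number move when the level is changed? As to convention, what follows is electronic energy at B3LYP-D3(BJ)/def2-SVP in the gas phase wherever nothing else is named, with each barrier counted from the minimum at the reactant end of the path.

For the barriers the calculation gives the following account: keeping the structures of the saddle point and of the minima on both sides as B3LYP-D3(BJ)/def2-SVP gave them, the barrier in electronic energy above the minimum at the reactant end of the path in the gas phase is 16.4 kcal/mol at B3LYP-D3(BJ)/def2-SVP, 18.3 kcal/mol at B3LYP/def2-SVP and 18.6 kcal/mol at M06-2X/def2-TZVP.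

The reaction energies are a separate matter. At the geometry's own level the calculation gives a reaction energy of -45.5 kcal/mol in electronic energy between the minima at the two ends of the path at B3LYP-D3(BJ)/def2-SVP in the gas phase. The second level yields a reaction energy of -43.0 kcal/mol in electronic energy between the minima at the two ends of the path at B3LYP/def2-SVP//B3LYP-D3(BJ)/def2-SVP in the gas phase. The third yields a reaction energy of -51.3 kcal/mol in electronic energy between the minima at the two ends of the path at M06-2X/def2-TZVP//B3LYP-D3(BJ)/def2-SVP in the gas phase.

There remain the shifts of the barrier against the geometry's own level, taken in the same order of levels. According to the calculation, going from B3LYP-D3(BJ)/def2-SVP to B3LYP/def2-SVP//B3LYP-D3(BJ)/def2-SVP, in electronic energy in the gas phase, raises the barrier, counted from the minimum at the reactant end of the path, by 1.8 kcal/mol. For the remaining level, going from B3LYP-D3(BJ)/def2-SVP to M06-2X/def2-TZVP//B3LYP-D3(BJ)/def2-SVP, in electronic energy in the gas phase, raises the barrier, counted from the minimum at the reactant end of the path, by 2.2 kcal/mol.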